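At the reactant end of the path stands `COCC1CC[C:5](=[O+:4][O-:6])CC1`. Its skeleton is a six-membered carbon ring. One ring carbon carries a methoxymethyl side chain, and the ring carbon opposite it is C5, which holds a chain of two oxygen atoms. C5 is joined by a double bond to O4, and O4 is joined by a single bond to O6. O4 bears the formal positive charge and O6 the formal negative charge, so the molecule is neutral overall. C5 has three neighbours at this end of the path: two ring carbons and O4. O6 has one neighbour, O4. With labels on the reacting atoms, the step reads `COCC1CC[C:5](=[O+:4][O-:6])CC1>>COCC1CC[C:5]2(CC1)[O:4][O:6]2`. As drawn, from left to right, this step is a closure of a carbonyl oxide to a dioxirane.

The drawn product, `COCC1CC[C:5]2(CC1)[O:4][O:6]2`, is a spiro compound: a three-membered ring and a six-membered ring share one carbon. The three-membered ring consists of that carbon and the two oxygen atoms. Both formal charges are absent from this drawing. C5 now has four neighbours: the two ring carbons, O4 and O6. One bond has to be made for this: C5-O6 forms. C5-O4 drops to a single bond in the same step. The oxygen-oxygen bond is drawn single on both sides, and the side chain is drawn alike on both sides.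

In what comes, the setting, unless another is named: electronic energy, B3LYP-D3(BJ)/def2-SVP, the gas phase, with a barrier measured from the minimum at the reactant end of the path. Throughout, charges are IAO charges and bond orders are Wiberg bond orders in the IAO basis.

How high is the climb to the closure of the ring? The calculation gives a barrier that comes to 23.1 kcal/mol above the minimum at the reactant end of the path, in electronic energy at B3LYP-D3(BJ)/def2-SVP in the gas phase. Beside it stands a barrier that comes to 21.2 kcal/mol above the minimum at the reactant end of the path, in electronic energy at ωB97M-V/def2-TZVP//B3LYP-D3(BJ)/def2-SVP in the gas phase. Where does the transition state lie? The transition state comes at 1% of the stretch of the path in which the bonds change. Early or late is judged here by the bond order: the forming bond has come 6% of its way at the transition state (early under 40%, late over 60%), which makes it early; the place on the way, in per cent of the stretch, is a second measure. The path runs in one stage.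

C5-O6 is the bond to read along the stretch. At 25% of the stretch of the path in which the bonds change, the electronic energy at B3LYP-D3(BJ)/def2-SVP in the gas phase is 20.7 kcal/mol above the minimum at the reactant end of the path, with C5-O6 at 1.91 Å (bond order 0.49). Where does C5-O6 reach the midpoint of its change? C5-O6 has made half of its change by 40% of the stretch of the path in which the bonds change. The atoms to look at next are again C5 and O6. At 79% of the stretch of the path in which the bonds change, the electronic energy at B3LYP-D3(BJ)/def2-SVP in the gas phase is 0.0 kcal/mol above the minimum at the reactant end of the path, with C5-O6 at 1.57 Å (bond order 0.82). The path goes on beyond the point at 79% of that stretch: the energy there is still 17.7 kcal/mol above the minimum at the product end of the path. The step has a reaction energy of -17.7 kcal/mol between the minima at the two ends of the path, in electronic energy at B3LYP-D3(BJ)/def2-SVP in the gas phase.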